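Start with what hangs on the reacting atoms. On the drawing, partner A is `C[Si](C)(C)O[c:1]1nc[cH:4][n:8][n:7]1`, which bears C1, C4, N7 and N8, and partner B is `[CH:6]#[C:5]Br`, which bears C5 and C6. C1 carries the trimethylsilyloxy group through its oxygen, C5 carries the bromine, and C4 and C6 each carry one hydrogen. Partner A is a six-membered ring with three nitrogens. N7 and N8 sit side by side in it, with N7 bonded to C1 and N8 bonded to C4. Written out, the step is `C[Si](C)(C)O[c:1]1nc[cH:4][n:8][n:7]1.Br[C:5]#[CH:6]>>C[Si](C)(C)O[c:1]1nc[cH:4][cH:6][c:5]1Br.[N:8]#[N:7]`. C1-C5 and C4-C6 form, C1-N7 and N8-C4 break, and N7 and N8 depart as dinitrogen. The bromine ends up on the new ring, on the carbon next to the one with the silyloxy group. As drawn, from left to right, this step is a Diels-Alder reaction of a triazine or pyridazine with an alkyne in which dinitrogen leaves in the same kinetic step. From the saddle point the path followed at this level leads down to the aromatic ring and dinitrogen and passes the bicyclic adduct's geometry without stopping at a minimum.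

The two ends of partner A carry different things, and the two ends of partner B differ as well. Do the new bonds form at one pace? Does the ring start to open while they form? The bond orders are of Wiberg's kind, in the IAO basis and the charges are IAO charges, at B3LYP-D3(BJ)/def2-SVP. The optimised transition state has C1-C5 at 2.34 Å and C4-C6 at 2.05 Å and C1-N7 at 1.39 Å and N8-C4 at 1.38 Å at the transition state, and it shows a single imaginary frequency of 512i cm-1. The two ring bonds start from C1-N7 at 1.35 Å at the reactant end of the path and N8-C4 at 1.33 Å. In bond order, the new links stand at C1-C5 with a bond order of 0.24 at the transition state and C4-C6 with a bond order of 0.41. Across the whole change, the four forming and breaking bonds have made 19% of their change in bond order on average, and the saddle point is early. As for the ring, along the path N8-C4 lags behind C4-C6, and along the path N8-C4 and C1-N7 change together. The path runs in two stages through a single transition state, with no minimum between them.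

Which pair of frontier orbitals lies closer across the two partners? Here the gap from the HOMO of partner A to the LUMO of partner B at B3LYP-D3(BJ)/def2-SVP, 6.5 eV, is larger than the gap from the HOMO of partner B to the LUMO of partner A at B3LYP-D3(BJ)/def2-SVP, 5.4 eV.

How high is the climb? Unless something else is named, an energy here is an electronic energy at ωB97M-V/def2-TZVP on geometries from B3LYP-D3(BJ)/def2-SVP in the gas phase and a barrier is counted from the separated molecules. For this step the calculation arrives at a barrier that comes to 25.2 kcal/mol above the separated molecules, in electronic energy at ωB97M-V/def2-TZVP//B3LYP-D3(BJ)/def2-SVP in the gas phase. What does it cost to bend each partner into shape, and what comes back once they interact? The 19.3 kcal/mol of electronic energy to distort partner A, the 15.2 kcal/mol of electronic energy to distort partner B and the electronic interaction energy of -14.3 kcal/mol between them add up to the barrier of 20.2 kcal/mol in electronic energy above the separated molecules at B3LYP-D3(BJ)/def2-SVP in the gas phase. Where does the step end? The computed result is a reaction energy that comes to -105.5 kcal/mol between the separate, relaxed molecules of the two sides, in electronic energy at ωB97M-V/def2-TZVP//B3LYP-D3(BJ)/def2-SVP in the gas phase.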